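What does this open-chain nitrile do when it closes to a ring, and how high is its barrier?

Look at the two ends of the chain, where a cyanomethyl group sits on one reacting carbon and two hydrogens sit on the other: `N#CC/[CH:4]=[CH:2]/[CH:8]=[CH:9]\[CH:3]=[CH2:7]>>N#CC[C@@H:4]1[CH2:7][CH:3]=[CH:9][CH:8]=[CH:2]1`. As drawn, from left to right, this step is a 6 pi electrocyclic ring closure.

Take the reactant. It is a single molecule with a row of six labelled carbons carrying three double bonds: one between C4 and C2, one between C8 and C9, and one between C3 and C7. The single bonds C2-C8 and C9-C3 link them. C7 is a methylene end with no other group on it. C4 is the other end, and it bears one hydrogen and the cyanomethyl group, whose methylene joins the cyano group to the chain. No bond of that group changes in this step. Each of the inner atoms C2, C8, C9 and C3 bears one hydrogen and no substituent.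

Two of the double bonds carry a drawn geometry. The one between C8 and C9 is Z, with C2 and C3 on the same side of it. The one between C4 and C2 is E, with the cyanomethyl group and C8 on opposite sides.

Now the bonds. The two ends of the chain join: C7-C4 forms, and this is the one new sigma bond. C2-C4 drops to a single bond. C9-C8 drops to a single bond. C7-C3 drops to a single bond. C8-C2 rises to a double bond, and C3-C9 rises to a double bond.

The product is a cyclohexadiene with a six-membered carbon ring. In it C4 is a stereocentre, drawn with one configuration, bearing its hydrogen and the cyanomethyl group, and C7 is a ring methylene.

In this class one molecule passes through the saddle point; level, geometries and harmonic frequencies: B3LYP-D3(BJ)/def2-SVP; an ideal gas, 298.15 K, 1 atm; barriers count from the reactant at its lowest located minimum. A Gibbs free energy of activation adds to the electronic barrier the changes in zero-point energy, thermal enthalpy and, times minus the temperature, entropy. This reaction's barrier: 29.0 kcal/mol in electronic energy, 29.4 kcal/mol in free energy; the correction is +0.4 kcal/mol. The entropy term alone comes to +1.3 kcal/mol: a single molecule keeps its translation and nearly all its rotation on the way to the saddle point. Over 173 counted reactions of the class: a median of +0.8 kcal/mol, 0.0 kcal/mol to +1.3 kcal/mol for four in five; here it lies inside that range. A margin of 0.8 kcal/mol around the electronic barrier plus 0.8 kcal/mol took in at least four in five of these reactions: keep it for a further reaction. This reaction's own sum, 29.8 kcal/mol, misses the computed 29.4 kcal/mol by 0.4 kcal/mol: inside the margin.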